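Look at the groups that sit on and next to the reacting atoms in this reaction as drawn: `N#Cc1ccc([C:1]2=[CH:3][C@H:5]3O[C@@H:9]2[CH:2]=[CH:7]3)cc1>>N#Cc1ccc(-[c:1]2[cH:3][cH:5]o[cH:9]2)cc1.[CH:7]#[CH:2]`. As drawn, from left to right, this step is a retro-Diels-Alder loss of an alkyne from a 7-oxanorbornadiene to a furan. What do you see in the reactant, `N#Cc1ccc([C:1]2=[CH:3][C@@H:5]3[CH:7]=[CH:2][C@H:9]2O3)cc1`? You see a bicycle of six ring carbons and one oxygen. The oxygen links C5 and C9, and two carbon bridges run between those same atoms: C3 and C1 on one side, C7 and C2 on the other. C5 and C9 each carry one hydrogen beside the oxygen. And where is the substituent? C1 bears a benzene ring with a cyano group in the para position, and C1 has no hydrogen. C3, its partner in a carbon-carbon double bond, bears one hydrogen. C2 and C7 share the second carbon-carbon double bond, and each of them bears one hydrogen.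

Which bonds have to go? Two bonds break: C5-C7 and C9-C2. Both are single bonds, and they are the two links that tie the C2-C7 unit to the rest of the bicycle. No new sigma bond forms as drawn. What happens to the remaining bonds of the step? C5-C3 rises to a double bond, C1-C9 rises to a double bond, and C3-C1 drops to a single bond. C2-C7 becomes the triple bond of the alkyne `C#C`, and each of its carbons bears one hydrogen. The new five-membered ring, made of the oxygen, C5, C3, C1 and C9, is the furan `N#Cc1ccc(-[c:1]2[cH:3][cH:5]o[cH:9]2)cc1`, with the cyano-bearing benzene ring on C1.

Geometries from B3LYP-D3(BJ)/def2-SVP; on them electronic energies in the gas phase, barriers from the reactant at its lowest located minimum. Between B3LYP-D3(BJ)/def2-SVP and B3LYP-D3(BJ)/def2-TZVP this step's barrier moves by -1.6 kcal/mol: from 36.8 kcal/mol to 35.2 kcal/mol. Over 153 steps of the class, computed alike, that change has a median of -1.6 kcal/mol; its middle eight tenths run from -2.4 kcal/mol to -1.2 kcal/mol: this step lies inside that span. For a next step of this class computed alike: add the class's median to the barrier at B3LYP-D3(BJ)/def2-SVP and allow for 0.8 kcal/mol: so near the sum came to the barrier at B3LYP-D3(BJ)/def2-TZVP in eight of ten or more of these steps. For this step too the sum came within the allowance: 35.2 kcal/mol, 0.0 kcal/mol from its barrier at B3LYP-D3(BJ)/def2-TZVP.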